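How far along its path does the saddle point of this step lie, and where does that place it among the steps of its class?

Begin at the reactant end of the path, before any bond has started to change, with the reaction as drawn: `C=C/[CH:6]=[N+:4](/C)[O-:5].N#C[C:9](C#N)=[CH2:1]>>C=C[C@@H:6]1[N:4](C)[O:5][CH2:1][C:9]1(C#N)C#N`. The step drawn here, read from left to right, is a 1,3-dipolar cycloaddition of a nitrone to an alkene.

The nitrone, `C=C/[CH:6]=[N+:4](/C)[O-:5]`, holds a double bond between C6 and N4. N4 carries a formal positive charge, a methyl group and O5, and O5 carries the formal negative charge. C6 carries one hydrogen and a vinyl group, and the carbon-carbon double bond of that vinyl group stands next to the double bond between C6 and N4. The alkene, `N#C[C:9](C#N)=[CH2:1]`, has a double bond between C1 and C9. C1 is a methylene end, with two hydrogens and no other group. C9 carries two cyano groups. The two carbons that meet, C6 and C9, are thus the two carbons with groups other than hydrogen on them.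

Two bonds form in this step. C6-C9 forms between the carbon with the vinyl group and the carbon with the two cyano groups. O5-C1 forms between the oxygen of the nitrone and the methylene end of the alkene. C6-N4 drops to a single bond, and C9-C1 drops to a single bond. At the transition state the reacting atoms form a ring of five atoms.

The product is `C=C[C@@H:6]1[N:4](C)[O:5][CH2:1][C:9]1(C#N)C#N`. Its ring has five members as drawn: C6, N4, O5, C1 and C9. N4 and O5 carry no formal charge in it. N4 keeps its methyl group, and O5 has C1 as its second neighbour beside N4. C6 keeps its hydrogen and its vinyl group and is a stereocentre as drawn. C9 keeps its two cyano groups and has four carbon neighbours: C6, C1 and the two cyano carbons. The double bond of the vinyl group is drawn the same on both sides of the reaction.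

How far a bond has come means the share that it has made of its change in Wiberg bond order between the path's two ends; energies are electronic, at B3LYP-D3(BJ)/def2-SVP, in the gas phase, counted from the complex of the two partners. The barrier comes to 8.8 kcal/mol, the reaction energy to -3.2 kcal/mol. The saddle point in numbers: C6-C9 2.43 Å (bond order 0.24) and O5-C1 1.56 Å (bond order 0.78). At the saddle point the two forming bonds have come 52% of their way on the mean; its class, 415 steps computed alike, has a median of 39%, with eight of ten from 30% to 42%: this step lies over the upper end of that span. Halved at the median of their reaction energies, -20.9 kcal/mol, these steps show a median of 37% at the saddle points of the more downhill half and of 41% in the other half: in this class the bonds have come less far at the saddle points of the more downhill steps; this step is of the less downhill half. Three classes, computed alike and ordered by their median reaction energies, each with that median and, behind it, the median of how far the bonds have come at its saddle points: a 1,3-dipolar cycloaddition of an azomethine ylide to an alkyne, 123 steps: -67.2 kcal/mol, 21%; this step's class, 415 steps: -20.9 kcal/mol, 39%; a loss of dihydrogen from a five-membered ring (a 1,4-elimination across the ring), 128 steps: +10.1 kcal/mol, 47%. In this step's class the bonds have come within 9 points of the class's median in eight of ten or more of the steps: so much to allow for on a next step of the class; less far the more downhill that next step is. For steps much like this one the more reliable ωB97M-V/def2-TZVP puts the reaction energy about 9 kcal/mol lower than B3LYP-D3(BJ)/def2-SVP does, which would make it about -12 kcal/mol for this step. At ωB97M-V/def2-TZVP the median reaction energy for this step's class would be about -28 kcal/mol in place of -20.9 kcal/mol.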